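Read from `CO/[CH:8]=[CH:7]/[CH:6]=[CH2:1].N#C[C:4](C#N)=[CH2:9]>>CO[C@@H:8]1[CH:7]=[CH:6][CH2:1][CH2:9][C:4]1(C#N)C#N`, the substituents are placed plainly: a methoxy group sits on C8, at one end of the carbon chain running through C7 and C6 to C1, and that far end, C1, is a bare methylene. Both cyano groups sit on C4, whose double-bond partner C9 is also a methylene end. As drawn, C1-C9 and C8-C4 form, and a ring of six carbons closes with the methoxy group and the two cyano groups on neighbouring ring atoms. C6-C7 rises to a double bond, while C1-C6, C7-C8 and C9-C4 each drop to a single bond.

The step drawn here, read from left to right, is a Diels-Alder reaction.

The forecaster reasoned that the methoxy group would raise the highest occupied level of the one molecule and that the two cyano groups would lower the lowest unoccupied level of the other. A small frontier-orbital gap should then give a low barrier. The forecaster expected a strongly exothermic step since two pi bonds would become two sigma bonds with one pi bond retained. It also reasoned that the cyano groups would lose some conjugation, which should trim the gain slightly.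

For all that follows, unless the sentence names something else, read every energy as electronic energy at ωB97M-V/def2-TZVP on geometries from B3LYP-D3(BJ)/def2-SVP in the gas phase and every barrier as measured from the separated molecules. For the bare electronic energy the calculation gives a 7.5 kcal/mol barrier in electronic energy above the separated molecules at ωB97M-V/def2-TZVP//B3LYP-D3(BJ)/def2-SVP in the gas phase. The blind forecast of 9.0 kcal/mol for the barrier in electronic energy above the separated molecules at ωB97M-V/def2-TZVP//B3LYP-D3(BJ)/def2-SVP in the gas phase was 1.5 kcal/mol too high, which counts as a hit.

The other kinds of energy describe the same saddle point. Next in the series comes a 9.4 kcal/mol barrier in electronic energy with zero-point energy above the separated molecules at ωB97M-V/def2-TZVP//B3LYP-D3(BJ)/def2-SVP in the gas phase. Enthalpy brings an 8.7 kcal/mol barrier in enthalpy above the separated molecules at ωB97M-V/def2-TZVP//B3LYP-D3(BJ)/def2-SVP in the gas phase. The harmonic free-energy count yields a 22.1 kcal/mol barrier in free energy (harmonic, 1 atm) above the separated molecules at ωB97M-V/def2-TZVP//B3LYP-D3(BJ)/def2-SVP in the gas phase.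

The treatment of low modes after Grimme gives each vibration an entropy between that of a harmonic oscillator and that of a free rotor, the softer vibrations lying nearer the rotor, while zero-point energy and enthalpy stay harmonic. With this treatment the saddle point stands at a 22.7 kcal/mol barrier in free energy (low modes after Grimme, 1 atm) above the separated molecules at ωB97M-V/def2-TZVP//B3LYP-D3(BJ)/def2-SVP in the gas phase. A change of standard state brings a 20.2 kcal/mol barrier in free energy (harmonic, 1 M) above the separated molecules at ωB97M-V/def2-TZVP//B3LYP-D3(BJ)/def2-SVP in the gas phase. The counterpart with the low modes treated after Grimme is a 20.8 kcal/mol barrier in free energy (low modes after Grimme, 1 M) above the separated molecules at ωB97M-V/def2-TZVP//B3LYP-D3(BJ)/def2-SVP in the gas phase.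

The count can also begin at the complex of the two partners. From there the calculation places a 10.6 kcal/mol barrier in electronic energy above the complex of the two partners at ωB97M-V/def2-TZVP//B3LYP-D3(BJ)/def2-SVP in the gas phase. Free energy from that complex appears as a 13.8 kcal/mol barrier in free energy (harmonic, 1 M) above the complex of the two partners at ωB97M-V/def2-TZVP//B3LYP-D3(BJ)/def2-SVP in the gas phase. At the geometry level, counted from the complex of the two partners the barrier in electronic energy at B3LYP-D3(BJ)/def2-SVP in the gas phase is 5.9 kcal/mol higher than counted from the separated molecules. Keep basis-set superposition in mind: with a double-zeta basis, partners that sit close use each other's basis functions, so the complex and the saddle point both come out a few kcal/mol too low relative to the separated molecules.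

The step ends with a -37.0 kcal/mol reaction energy in electronic energy between the minima at the two ends of the path at ωB97M-V/def2-TZVP//B3LYP-D3(BJ)/def2-SVP in the gas phase. The geometry level yields a -30.3 kcal/mol reaction energy in electronic energy between the minima at the two ends of the path at B3LYP-D3(BJ)/def2-SVP in the gas phase. Beside these stands a -41.9 kcal/mol reaction energy in electronic energy between the separate, relaxed molecules of the two sides at ωB97M-V/def2-TZVP//B3LYP-D3(BJ)/def2-SVP in the gas phase. The blind forecast of -38.0 kcal/mol for the reaction energy in electronic energy between the separate, relaxed molecules of the two sides at ωB97M-V/def2-TZVP//B3LYP-D3(BJ)/def2-SVP in the gas phase was 3.9 kcal/mol too high.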